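Good morning, and keep your eye on the groups around the labelled atoms in what I have put on the board: `O=c1o[cH:5][cH:1][cH:7][cH:9]1.N#Cc1cccc([CH:2]=[CH2:3])c1>>N#Cc1cccc([C@H:2]2[C@@H:9]3C(=O)O[C@@H:5]([CH:1]=[CH:7]3)[CH2:3]2)c1`. The step drawn here, read from left to right, is a Diels-Alder reaction of a 2-pyrone with an alkene.

The pyrone on the left is a six-membered ring. What sits next to C9? The carbonyl carbon, which is bonded in turn to the ring oxygen. And next to C5? That same ring oxygen, bonded to it directly. Each of C5, C1, C7 and C9 carries one hydrogen. As drawn, C1-C5 and C9-C7 are the double bonds, and C7-C1 is the single bond that joins them.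

What is the other molecule? It is a benzene ring with a cyano group and a vinyl group meta to each other. The vinyl group consists of C2 and C3: C2 is bonded to the benzene ring and carries one hydrogen, and C3 is the methylene end.

What do you find on the right? One molecule, with every atom of both partners in it. C9-C2 is a new bond, and C5-C3 is a new bond. C1-C5, C9-C7 and C2-C3 each drop to a single bond, and C7-C1 rises to a double bond.

What do the new bonds close? A six-membered carbon ring. Going round it, you meet C9, C7, C1, C5, C3 and C2. The carbonyl carbon and the ring oxygen form a two-atom bridge across it, from C9 to C5. In the product, C2 is bonded to the benzene ring, C9, C3 and one hydrogen, and C5 is bonded to the ring oxygen, C1, C3 and one hydrogen. C2, C9 and C5 each carry a drawn configuration.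

All energies are electronic energies in the gas phase; one set of geometries, optimised at B3LYP-D3(BJ)/def2-SVP, serves both levels; reaction energies are differences between the separate, relaxed molecules of the two sides. This step's reaction energy is -23.4 kcal/mol at B3LYP-D3(BJ)/def2-SVP and -17.4 kcal/mol at B3LYP-D3(BJ)/def2-TZVP; that is a shift of +6.0 kcal/mol. Among the 317 steps counted for this class, shifts run from +6.2 kcal/mol to +8.4 kcal/mol in eight cases of ten, with a median of +7.0 kcal/mol; this step is among those counted and lies under that span. For a further step of this class, the estimate of the reaction energy at B3LYP-D3(BJ)/def2-TZVP is the value at B3LYP-D3(BJ)/def2-SVP plus 7.0 kcal/mol, give or take 1.4 kcal/mol (how far that span reaches from its median); that margin is on the change of level alone. For this step the rule yields -23.4 kcal/mol plus 7.0 kcal/mol, that is -16.4 kcal/mol; at B3LYP-D3(BJ)/def2-TZVP the calculation gives -17.4 kcal/mol; the difference, 1.0 kcal/mol, is inside the margin; since the margin is the span's longer side, a step beyond the end nearer the median can still lie inside it. This step's reaction energy is better taken from ωB97M-V/def2-TZVP, which on the same geometries gives -29.0 kcal/mol.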